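`CCOC(=O)C[c:1]1[n:2][n:4][n:6](C)[n:9]1`

How far does the barrier of this tetrazole step differ from one level of theory to another, if the structures stay as they are?

Let us begin with the ring as drawn. It has five atoms: C1, N2, N4, N6 and N9. C1 carries a methylene group, and that methylene is joined to the carbonyl carbon of an ethyl ester. N6 carries a methyl group. N2, N4 and N9 carry no substituent. The step as drawn is `CCOC(=O)C[c:1]1[n:2][n:4][n:6](C)[n:9]1>>CCOC(=O)C[C:1]#[N+:9][N-:6]C.[N:2]#[N:4]`. As drawn, from left to right, this step is a loss of dinitrogen from a 2,5-disubstituted tetrazole to a nitrile imine. Read the two sides against each other. Two ring bonds break, C1-N2 and N6-N4. The product side draws N4-N2 as a triple bond and C1-N9 as a triple bond too, with a positive charge on N9 and a negative charge on N6. C1 keeps its methylene group and N6 keeps its methyl group.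

The saddle point of this step and the minima on both sides were optimised at B3LYP-D3(BJ)/def2-SVP in gas phase, and every other level here is a single point on those structures. Two things are open. What does going to each other level do to the barrier? And how high is the barrier at each of them? Unless something else is named, an energy here is an electronic energy at B3LYP-D3(BJ)/def2-SVP in the gas phase, and a barrier is counted from the reactant at its lowest located minimum.

Begin with the basis set alone. Going from B3LYP-D3(BJ)/def2-SVP to B3LYP-D3(BJ)/def2-TZVP//B3LYP-D3(BJ)/def2-SVP, in electronic energy in the gas phase, lowers the barrier, counted from the reactant at its lowest located minimum, by 3.2 kcal/mol. Now take a second functional, on the basis set of the geometry. Going from B3LYP-D3(BJ)/def2-SVP to PBE0-D3(BJ)/def2-SVP//B3LYP-D3(BJ)/def2-SVP, in electronic energy in the gas phase, raises the barrier, counted from the reactant at its lowest located minimum, by 9.1 kcal/mol. A third functional comes with the basis set of the first shift. Going from B3LYP-D3(BJ)/def2-SVP to ωB97M-V/def2-TZVP//B3LYP-D3(BJ)/def2-SVP, in electronic energy in the gas phase, raises the barrier, counted from the reactant at its lowest located minimum, by 7.5 kcal/mol. A fourth functional appears on both basis sets. Going from B3LYP-D3(BJ)/def2-SVP to ωB97X-D/def2-SVP//B3LYP-D3(BJ)/def2-SVP, in electronic energy in the gas phase, raises the barrier, counted from the reactant at its lowest located minimum, by 11.2 kcal/mol. On the other basis set, going from B3LYP-D3(BJ)/def2-SVP to ωB97X-D/def2-TZVP//B3LYP-D3(BJ)/def2-SVP, in electronic energy in the gas phase, raises the barrier, counted from the reactant at its lowest located minimum, by 8.1 kcal/mol.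

That leaves the heights themselves, level by level, in the same order. Keeping the structures of the saddle point and of the minima on both sides as B3LYP-D3(BJ)/def2-SVP gave them, the barrier in electronic energy above the reactant at its lowest located minimum in the gas phase is 44.7 kcal/mol at B3LYP-D3(BJ)/def2-SVP, 41.5 kcal/mol at B3LYP-D3(BJ)/def2-TZVP, 53.8 kcal/mol at PBE0-D3(BJ)/def2-SVP, 52.2 kcal/mol at ωB97M-V/def2-TZVP, 55.9 kcal/mol at ωB97X-D/def2-SVP and 52.8 kcal/mol at ωB97X-D/def2-TZVP.

Now the reaction energies, in that order again. What separates the tetrazole from the two products? For the level of the geometry, the calculation finds a 27.3 kcal/mol reaction energy in electronic energy between the separate, relaxed molecules of the two sides at B3LYP-D3(BJ)/def2-SVP in the gas phase. Beside it stands a 20.5 kcal/mol reaction energy in electronic energy between the separate, relaxed molecules of the two sides at B3LYP-D3(BJ)/def2-TZVP//B3LYP-D3(BJ)/def2-SVP in the gas phase. Next come a 38.2 kcal/mol reaction energy in electronic energy between the separate, relaxed molecules of the two sides at PBE0-D3(BJ)/def2-SVP//B3LYP-D3(BJ)/def2-SVP in the gas phase and a 28.1 kcal/mol reaction energy in electronic energy between the separate, relaxed molecules of the two sides at ωB97M-V/def2-TZVP//B3LYP-D3(BJ)/def2-SVP in the gas phase. The remaining two are a 35.2 kcal/mol reaction energy in electronic energy between the separate, relaxed molecules of the two sides at ωB97X-D/def2-SVP//B3LYP-D3(BJ)/def2-SVP in the gas phase and a 28.1 kcal/mol reaction energy in electronic energy between the separate, relaxed molecules of the two sides at ωB97X-D/def2-TZVP//B3LYP-D3(BJ)/def2-SVP in the gas phase.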